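The step as drawn is `CC(C)/[CH:1]=[CH:2]/[CH2:5][N:3]=[N+:4]=[N-:9]>>CC(C)[C@@H:1]([CH:2]=[CH2:5])[N:9]=[N+:4]=[N-:3]`. C1 carries an isopropyl group and one hydrogen, C2 carries one hydrogen, and C5 is a methylene carbon bound to N3 of the azide group. The step drawn here, read from left to right, is a [3,3]-sigmatropic shift of an allylic azide (Winstein rearrangement).

On the left stands an open-chain molecule in which a double bond joins C1 to C2, with the isopropyl group and C5 trans across it, and N9 is the free end of the azide group. On the right stands an open-chain isomer in which C1 bears the isopropyl group, one hydrogen and the azide group, while C2 and C5 make up a vinyl group with a methylene end. The new bond is N9-C1, and N3-C5 is lost. C2-C1 drops to a single bond, and C5-C2 rises to a double bond. N3 is the free end of the azide group on the right. C1 is a stereocentre in the product, drawn with one defined configuration.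

One set of geometries, optimised at B3LYP-D3(BJ)/def2-SVP, serves both levels; the comparison is of electronic energies in the gas phase; each reaction energy is taken between the reactant and the product, each at its lowest located minimum. At M06-2X/def2-TZVP this step's reaction energy is -0.3 kcal/mol; at ωB97M-V/def2-TZVP it is -0.5 kcal/mol; the shift is -0.2 kcal/mol. In this class, with 108 steps counted, the shift has a median of -0.7 kcal/mol, eight of ten from -1.0 kcal/mol to -0.1 kcal/mol; this step, one of those counted, lies inside that span. For a further step of this class, the reaction energy at ωB97M-V/def2-TZVP is estimated as the one at M06-2X/def2-TZVP less 0.7 kcal/mol, allowing 0.6 kcal/mol, that span's farthest reach from its median; such a margin covers the move from one level to the other and says nothing of the error left at the second. On this step: -0.3 kcal/mol less 0.7 kcal/mol gives -1.0 kcal/mol; the calculation at ωB97M-V/def2-TZVP has -0.5 kcal/mol, 0.5 kcal/mol away, inside the margin.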